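`CC(C)[C@@H:3](C1CCC1)[C:2](=O)[N:1]=[N+:8]=[N-:6]`

C3-N1 forms, while C3-C2 and N1-N8 break, in the single step `CC(C)[C@@H:3](C1CCC1)[C:2](=O)[N:1]=[N+:8]=[N-:6]>>CC(C)[C@@H:3](C1CCC1)[N:1]=[C:2]=O.[N:8]#[N:6]`. In the same step C2-N1 rises to a double bond and N8-N6 rises to a triple bond. The reactant `CC(C)[C@@H:3](C1CCC1)[C:2](=O)[N:1]=[N+:8]=[N-:6]` is an acyl azide. Its carbonyl carbon C2 bears the oxygen, the azide nitrogen N1 and the carbon C3. The azide chain runs from N1 through N8, which has a formal positive charge, to N6, which has a formal negative charge. N1 carries no hydrogen and has C2 as its only carbon neighbour. C3 is a stereocentre next to the carbonyl group. Besides C2, it carries one hydrogen, an isopropyl group and a cyclobutyl group. The cyclobutyl group is a ring of four carbons, attached through one ring carbon. The isopropyl group is attached through its central carbon, which bears two methyl groups. The main organic product `CC(C)[C@@H:3](C1CCC1)[N:1]=[C:2]=O` is an isocyanate, in which C3 carries N1, N1 is joined to C2, and C2 bears the oxygen through a double bond. The second product `[N:8]#[N:6]` is dinitrogen, made up of N8 and N6, and it contains no carbon. The hydrogen, the isopropyl group and the cyclobutyl group all stay on C3 in the isocyanate. The ring remains four-membered. C3 is a stereocentre in the product as well, with N1 in the position that C2 occupies in the reactant. The oxygen stays on C2 throughout. As drawn, this reaction is a Curtius rearrangement; a card of that class is counted over 34 such reactions that we have computed ourselves, each with a path that joins its two ends; all of them start from an acyl azide in which a secondary carbon shifts (Curtius). The level is ωB97M-V/def2-TZVP//B3LYP-D3(BJ)/def2-SVP in the gas phase, the energies are electronic, and a barrier counts from the minimum at the reactant end of the path. Eight of ten barriers of the card lie between 25.7 kcal/mol and 29.6 kcal/mol; the median is 26.5 kcal/mol. How far such an estimate carries, the members show: left out in turn and given the median of the others, they are missed by 1.1 kcal/mol on the mean; for 79% of them the estimate lies within two kcal/mol. The card's estimate for this reaction, made without it, comes to 26.6 kcal/mol. Its calculated barrier is 25.5 kcal/mol. Among the card's barriers this one lies under the lower end of the span that holds eight of ten. The estimate is 1.1 kcal/mol too high; this miss is about as large as the card's mean error, 1.1 kcal/mol. At the saddle point, C3-N1 measures 2.19 Å to 2.26 Å in eight of ten of the card's reactions, 2.20 Å by the card's estimate and 2.21 Å in the calculation; C3-C2 measures 1.60 Å to 1.64 Å in eight of ten of the card's reactions, 1.60 Å by the card's estimate and 1.60 Å in the calculation; N1-N8 measures 1.75 Å to 1.81 Å in eight of ten of the card's reactions, 1.79 Å by the card's estimate and 1.78 Å in the calculation. The saddle point is early, judged by how far the bond changes have come.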